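What stands on the reacting atoms? The reaction as drawn is `CC(=O)OC[CH2:7][C:9](=O)[N:6]=[N+:2]=[N-:1]>>CC(=O)OC[CH2:7][N:6]=[C:9]=O.[N:2]#[N:1]`. On the left, C9 is a carbonyl carbon with three partners: the oxygen of its double bond, the methylene carbon C7 and the azide nitrogen N6. The other carbon neighbour of C7 is a second methylene group, and that group carries the oxygen of the acetate ester. Two methylene groups thus separate the ester oxygen from C9. N6 is the inner end of the azide chain, with a single bond to C9 and a double bond to N2. N2 bears the formal positive charge, and N1, at the outer end, bears the formal negative charge.

Which parts stay as they are? The acetate ester and the methylene group that carries it are the same on both sides of the arrow. The carbon-oxygen double bond at C9 is also drawn on both sides, and C7 keeps its two hydrogens.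

What must change? On the right, C7 is bonded to N6, and C9 stands between N6 and its oxygen. C7 has thus passed from carbon to nitrogen: C7-N6 forms and C7-C9 breaks. N6 parts from the rest of the azide chain: N6-N2 breaks. C9-N6 rises to a double bond. N2-N1 rises to a triple bond. That makes one bond that forms and two that break, with two others that rise in order, all in the same step.

What comes out? One molecule on the left gives two on the right: the isocyanate `CC(=O)OC[CH2:7][N:6]=[C:9]=O` and dinitrogen, `N#N`. Neither bears a formal charge as drawn. The chain that carries the ester is attached through C7 to C9 on the left and to N6 on the right.

No structure was relaxed in a solvent: each number there rests on single points at the gas-phase geometries and is set against the gas phase; energies are electronic, at B3LYP-D3(BJ)/def2-SVP, the barrier counted from the minimum at the reactant end of the path; 0.5 kcal/mol or less counts as about the same.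

The rearrangement of the acyl azide has a barrier of 36.1 kcal/mol in the gas phase.

With the conductor-like model, acetonitrile lowers the barrier by 0.7 kcal/mol; toluene lowers it by 0.4 kcal/mol: the second counts as about the same as in the gas phase.

With SMD, acetonitrile lowers the barrier by 0.1 kcal/mol; toluene raises it by 0.3 kcal/mol: both count as about the same as in the gas phase.

For toluene SMD leaves the barrier 0.7 kcal/mol above the conductor-like model's, the larger of the two gaps between the models.

By charge is meant the IAO charge.

The labelled atoms are the methylene carbon C7, the carbonyl carbon C9 and the azide nitrogens N6, N2 and N1: at them C7-N6 forms, C7-C9 and N6-N2 break, C9-N6 rises to a double bond and N2-N1 rises to a triple bond. The labelled atoms bear 0.41 e less charge, whatever its sign, at the transition state than at the reactant end of the path. Of every 100 steps computed alike whose labelled atoms bear over 0.10 e less charge, signs aside, at the transition state, acetonitrile in the conductor-like model lowers the barrier in 31, leaves it about the same in 37 and raises it in 32: this step is one of the 31 with the lower barrier; in SMD acetonitrile leaves this step's barrier about the same. B3LYP-D3(BJ)/def2-SVP puts this step's gas-phase barrier too high: on the same geometries ωB97M-V/def2-TZVP gives 28.1 kcal/mol.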